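On the drawing `COC(OC)[C:1]#[N+:7][S-:5].C[C:8]#[C:6]C=O>>COC(OC)[c:1]1[n:7][s:5][c:6](C=O)[c:8]1C`, the bonds to make are C1-C8 and S5-C6, and no pair of bonded atoms comes apart. The step drawn here, read from left to right, is a 1,3-dipolar cycloaddition of a nitrile sulfide to an alkyne.

The left side holds two molecules. The nitrile sulfide is `COC([C:1]#[N+:7][S-:5])OC`, a chain of C1, N7 and S5 with a triple bond at C1-N7, a formal positive charge on N7 and a formal negative charge on S5. Its carbon end, C1, carries a dimethoxymethyl group, a carbon with two methoxy groups and one hydrogen. The alkyne is `C[C:8]#[C:6]C=O`, a four-carbon aldehyde with its triple bond at C8-C6, a methyl group on C8 and the aldehyde group on C6.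

The right side holds one molecule, `COC(OC)[c:1]1[n:7][s:5][c:6](C=O)[c:8]1C`, an isothiazole with a five-membered ring. C1-C8 forms between the carbon end of the nitrile sulfide and the alkyne carbon that bears the methyl group. S5-C6 forms between the sulfur end and the alkyne carbon that bears the aldehyde group. C1-N7 and C8-C6, both triple on the left, are drawn as ring bonds on the right. The product as drawn has no formal charges on N7 and S5.

Both reaction energies are differences between the separate, relaxed molecules of the two sides, product side less reactant side; throughout this class two molecules become one; the geometries, the harmonic frequencies and the energies all come from one level, B3LYP-D3(BJ)/def2-SVP in the gas phase. For this step the calculation gives a reaction energy of -86.2 kcal/mol in electronic energy and of -82.0 kcal/mol with zero-point energy: its correction is +4.2 kcal/mol. The correction is a change in zero-point energy, the energy that every vibration keeps even at absolute zero: two molecules end as one, so free motion has turned into further vibrations, and the product side holds more zero-point energy. Taking every class together, over 22,029 computed steps in which two molecules become one, none larger than 28 non-hydrogen atoms, +4.5 kcal/mol is the median correction, and from +3.4 kcal/mol to +5.6 kcal/mol lie four in five; so a step of no known class is estimated by its electronic reaction energy plus 4.5 kcal/mol, with 1.1 kcal/mol as the margin. That count is mostly of cycloadditions, though, and a whole class of any kind can lie outside its margin. In this class by itself 396 steps are counted: a median correction of +4.1 kcal/mol, with four in five from +3.6 kcal/mol to +4.8 kcal/mol; the step told here stands inside that range. The finer rule puts the reaction energy with zero-point energy of a further step of the class at its electronic reaction energy plus 4.1 kcal/mol, margin 0.7 kcal/mol, as far as that range reaches from the median; the two margins come from how far the corrections scatter; the error of the level itself is in neither. On this step, by the count of molecules alone, -86.2 kcal/mol plus 4.5 kcal/mol gives -81.7 kcal/mol, 0.3 kcal/mol from the computed -82.0 kcal/mol: inside the count's margin of 1.1 kcal/mol. By the class's median, -86.2 kcal/mol plus 4.1 kcal/mol, the estimate for this step is -82.1 kcal/mol: a gap of 0.1 kcal/mol to the computed -82.0 kcal/mol, inside the class's margin of 0.7 kcal/mol; the nearer estimate is the class's.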